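The forecaster saw the structures, the bonds that change, the level, the medium and what was asked; it saw no number of the calculation. The step as drawn: `N#Cc1ccc([N:5]2[CH2:1][CH2:7][C:2]2=O)cc1>>N#Cc1ccc([N:5]=[C:2]=O)cc1.[CH2:1]=[CH2:7]`. As drawn, from left to right, this step is a [2+2] cycloreversion of a beta-lactam to an alkene and an isocyanate.

Reading the drawing for my own notes: the reactant holds a four-membered ring made of one nitrogen and three carbons. One ring carbon carries the carbonyl oxygen, and the ring nitrogen carries an aryl ring with a cyano group in the para position. C7-C2 and C1-N5 break. C7-C1 rises to a double bond, and N5-C2 rises to a double bond, which leaves an isocyanate on the aryl ring and a free alkene.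

The forecaster reasoned that both breaking bonds would have to stretch before the new double bonds could develop. It thought this stretching the main cost of the climb. It thought the ring activated since C2 was already trigonal. It expected the accepting aryl group and the ease of forming the isocyanate to take something off the barrier. The forecaster reasoned that electron density would settle on N5 as C1-N5 lengthened, and it expected that density to spread into the aryl ring and the cyano group. C1-N5 should therefore stretch further than C7-C2 at the transition state. The forecaster concluded that the transition state should be central, with both bonds lengthened before the double bonds of the products formed and the fragments still bound.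

Now the energy. Barriers are counted from the reactant at its lowest located minimum; unless something else is named they are given in electronic energy, in the gas phase, at ωB97M-V/def2-TZVP//B3LYP-D3(BJ)/def2-SVP. Between the two sides of the drawn step, the calculation has a 21.6 kcal/mol reaction energy in electronic energy between the separate, relaxed molecules of the two sides at ωB97M-V/def2-TZVP//B3LYP-D3(BJ)/def2-SVP in the gas phase. Continuum models make a first check on the climb. Going from the gas phase to the SMD (solvation model based on density) continuum model of acetonitrile at B3LYP-D3(BJ)/def2-SVP, in electronic energy, moves the barrier, counted from the reactant at its lowest located minimum, by 0.8 kcal/mol, which counts as about the same. Going from the gas phase to the SMD (solvation model based on density) continuum model of toluene at B3LYP-D3(BJ)/def2-SVP, in electronic energy, moves the barrier, counted from the reactant at its lowest located minimum, by 0.9 kcal/mol, which counts as about the same. So how high is the climb out of this ring? With the saddle point and the minima on both sides kept as optimised at B3LYP-D3(BJ)/def2-SVP, the barrier in electronic energy above the reactant at its lowest located minimum in the gas phase comes to 57.9 kcal/mol at B3LYP-D3(BJ)/def2-SVP, 55.7 kcal/mol at B3LYP-D3(BJ)/6-31G(d), 60.2 kcal/mol at M06-2X/6-311+G(d,p), 67.0 kcal/mol at ωB97X-D/def2-SVP and 60.2 kcal/mol at ωB97M-V/def2-TZVP. The blind forecast of 46.0 kcal/mol for the barrier in electronic energy above the reactant at its lowest located minimum at ωB97M-V/def2-TZVP//B3LYP-D3(BJ)/def2-SVP in the gas phase lies 14.2 kcal/mol under the calculated value.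

What does the saddle point look like? It has a single imaginary frequency of 635i cm-1. Of the stretching of the two breaking bonds in the imaginary mode, C7-C2 makes up 85%. For the ring carbon-carbon bond, the path holds C7-C2 at 1.54 Å at the reactant end of the path, and then C7-C2 at 1.90 Å at the transition state. The forecast of 2.00 Å for C7-C2 is 0.10 Å longer than the calculated value and counts as a hit. On the nitrogen side, the optimised structure has C1-N5 at 1.47 Å at the reactant end of the path, and then C1-N5 at 2.28 Å at the transition state. The forecast of 2.20 Å for C1-N5 is 0.08 Å shorter than the calculated value and counts as a hit.

Last question: how far have the bonds come? By bond order is meant the Wiberg bond order in the IAO basis, by charge the IAO charge, at B3LYP-D3(BJ)/def2-SVP. The two breaking bonds show a C7-C2 bond order of 0.45 at the transition state and a C1-N5 bond order of 0.19. The other two ring bonds show a C7-C1 bond order of 1.43 and an N5-C2 bond order of 1.48. Along the path the bonds change in one stage, with a synchronicity of 0.79 at the transition state. C7-C2 has made 52% of its change in bond order at the transition state, and C1-N5 has made 80% of its change in bond order. The two breaking bonds have made 66% of their change in bond order on average. The blind forecast that the transition state would be central does not hold: this is a late transition state.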